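`C/[N:1]=[N+:8](\C)[N-:4]C.FC(F)[C:9]#[CH:6]`

Let us start with what the board shows. N1, N8 and N4 each carry a methyl group, and C9 of the alkyne carries a difluoromethyl group while C6 carries a hydrogen. We write the step as `C/[N:1]=[N+:8](\C)[N-:4]C.FC(F)[C:9]#[CH:6]>>C[N:1]1[N:8](C)[N:4](C)[C:9](C(F)F)=[CH:6]1`. The step drawn here, read from left to right, is a 1,3-dipolar cycloaddition of an azimine to an alkyne. N1-C6 and N4-C9 are the new bonds, and they close a ring of five atoms. N1-N8 drops to a single bond, and C6-C9 drops from a triple to a double bond.

What might we expect from these structures? The forecaster reasoned that the three methyl groups would raise the occupied frontier orbital of the dipole. It reasoned that the difluoromethyl group would lower the unoccupied orbital of the alkyne. The forecaster argued that this match should ease the climb. The forecaster mistook the azimine, which is already bent at N8, for linear like the alkyne, and reasoned that both partners would still have to bend and that the inductive group should activate the alkyne only in part. At the far end of the step, the forecaster reasoned that trading weak nitrogen-nitrogen pi bonding for new carbon-nitrogen bonds should release plenty of energy. Lone-pair repulsion between adjacent ring nitrogens should claw back part of that gain.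

Before we quote an energy, the level is ωB97M-V/def2-TZVP//B3LYP-D3(BJ)/def2-SVP in the gas phase and the energies are given in electronic energy, unless something else is named; a barrier is counted from the separated molecules. The calculation gives a 21.1 kcal/mol barrier in electronic energy above the separated molecules at ωB97M-V/def2-TZVP//B3LYP-D3(BJ)/def2-SVP in the gas phase. On the height of the climb, the blind forecast of 12.0 kcal/mol for the barrier in electronic energy above the separated molecules at ωB97M-V/def2-TZVP//B3LYP-D3(BJ)/def2-SVP in the gas phase came out 9.1 kcal/mol too low.

Now we move the zero, and the count comes to a 12.4 kcal/mol barrier in electronic energy above the complex of the two partners at ωB97M-V/def2-TZVP//B3LYP-D3(BJ)/def2-SVP in the gas phase. Next we ask how far apart the two zeros lie. Counted from the complex of the two partners the barrier in electronic energy at B3LYP-D3(BJ)/def2-SVP in the gas phase is 6.1 kcal/mol lower than counted from the separated molecules. One caution: in a basis of this size each partner borrows the other's basis functions once the two are close, which lowers the complex and the transition state by a few kcal/mol against the separated molecules (basis-set superposition).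

Now we leave the structures alone and change the method. Side by side, keeping the structures of the saddle point and of the minima on both sides as B3LYP-D3(BJ)/def2-SVP gave them, the barrier in electronic energy above the separated molecules in the gas phase is 15.9 kcal/mol at B3LYP-D3(BJ)/def2-SVP, 22.7 kcal/mol at B3LYP/6-31G(d), 18.1 kcal/mol at PBE0-D3(BJ)/def2-TZVP, 20.9 kcal/mol at ωB97X-D/6-311+G(d,p) and 21.1 kcal/mol at ωB97M-V/def2-TZVP. Let us take the shifts one at a time. Set against B3LYP-D3(BJ)/def2-SVP, B3LYP/6-31G(d)//B3LYP-D3(BJ)/def2-SVP raises the barrier, counted from the separated molecules, by 6.8 kcal/mol, both in electronic energy in the gas phase. Next on the board, set against B3LYP-D3(BJ)/def2-SVP, PBE0-D3(BJ)/def2-TZVP//B3LYP-D3(BJ)/def2-SVP raises the barrier, counted from the separated molecules, by 2.2 kcal/mol, both in electronic energy in the gas phase. For the third method, set against B3LYP-D3(BJ)/def2-SVP, ωB97X-D/6-311+G(d,p)//B3LYP-D3(BJ)/def2-SVP raises the barrier, counted from the separated molecules, by 5.0 kcal/mol, both in electronic energy in the gas phase.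

The medium comes last, with two continuum models for each of two solvents. Going from the gas phase to a conductor-like polarizable continuum model of acetonitrile at B3LYP-D3(BJ)/def2-SVP, in electronic energy, moves the barrier, counted from the separated molecules, by 0.3 kcal/mol, which counts as about the same, and going from the gas phase to the SMD (solvation model based on density) continuum model of acetonitrile at B3LYP-D3(BJ)/def2-SVP, in electronic energy, lowers the barrier, counted from the separated molecules, by 1.4 kcal/mol. We write the other solvent underneath. Going from the gas phase to a conductor-like polarizable continuum model of toluene at B3LYP-D3(BJ)/def2-SVP, in electronic energy, moves the barrier, counted from the separated molecules, by 0.1 kcal/mol, which counts as about the same, and going from the gas phase to the SMD (solvation model based on density) continuum model of toluene at B3LYP-D3(BJ)/def2-SVP, in electronic energy, moves the barrier, counted from the separated molecules, by 0.8 kcal/mol, which counts as about the same.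

Now we follow the step to its end. The path closes with a reaction energy in electronic energy between the minima at the two ends of the path at ωB97M-V/def2-TZVP//B3LYP-D3(BJ)/def2-SVP in the gas phase that comes to -54.4 kcal/mol. Its own geometry level has a reaction energy in electronic energy between the minima at the two ends of the path at B3LYP-D3(BJ)/def2-SVP in the gas phase that comes to -52.8 kcal/mol. The two sides give a reaction energy in electronic energy between the separate, relaxed molecules of the two sides at ωB97M-V/def2-TZVP//B3LYP-D3(BJ)/def2-SVP in the gas phase that comes to -58.4 kcal/mol. The blind forecast of -52.0 kcal/mol for the reaction energy in electronic energy between the separate, relaxed molecules of the two sides at ωB97M-V/def2-TZVP//B3LYP-D3(BJ)/def2-SVP in the gas phase came out 6.4 kcal/mol too high.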